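Both paths in this case begin from the same two molecules, `C/[N+:2]([CH2-:7])=[CH:9]/C` and `Cl[C:5]#[CH:4]`. In the nitrogen-containing molecule, N2 carries a methyl group and stands between two carbons: C7, a methylene end with a formal negative charge, and C9, which bears a methyl group and a hydrogen and is joined to the positively charged N2 by a double bond. In the chlorinated molecule, a triple bond joins C5, which bears the chlorine, to C4, which bears a hydrogen. Two bonds form on each path, in the same step, and they link C7 and C9 to the two alkyne carbons. The outcome in each case is a five-membered ring of N2, C7, C9, C4 and C5. As drawn, C9-N2 drops to a single bond and C4-C5 drops to a double bond on both paths.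

The paths part over which alkyne carbon meets which end of the nitrogen-containing molecule. On the substituted carbon at unsubstituted carbon path, C9-C4 and C7-C5 form, as drawn in `C/[N+:2]([CH2-:7])=[CH:9]/C.Cl[C:5]#[CH:4]>>C[N:2]1[CH2:7][C:5](Cl)=[CH:4][C@H:9]1C`, and the product side is `C[C@@H:9]1[CH:4]=[C:5](Cl)[CH2:7][N:2]1C`, with the chlorine on the ring carbon next to C7. On the substituted carbon at substituted carbon path, C9-C5 and C7-C4 form, as drawn in `C/[N+:2]([CH2-:7])=[CH:9]/C.Cl[C:5]#[CH:4]>>C[N:2]1[CH2:7][CH:4]=[C:5](Cl)[C@@H:9]1C`, and the product side is `C[C@H:9]1[C:5](Cl)=[CH:4][CH2:7][N:2]1C`, with the chlorine on the ring carbon next to C9. By bond order is meant the Wiberg bond order in the IAO basis, at B3LYP-D3(BJ)/def2-SVP. Three questions are open. How do the two new bonds stand at each transition state? How high is each barrier from the shared starting molecules? Can the two barriers be told apart at all?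

Take the substituted carbon at unsubstituted carbon path. Here C9 meets the hydrogen-bearing C4, while the chlorine-bearing C5 meets the methylene end C7. The reacting atoms form a ring of five atoms at the transition state, and C9-C4 at the transition state of the substituted carbon at unsubstituted carbon path, 2.68 Å, is longer than C7-C5, 2.51 Å. What do the two contacts amount to in progress? At the transition state of the substituted carbon at unsubstituted carbon path, C7-C5 and C9-C4 are about equally far along.

Now the substituted carbon at substituted carbon path. The partners are exchanged: C9 meets the chlorine-bearing C5, and C7 meets the hydrogen-bearing C4. The reacting atoms again form a ring of five atoms, and C9-C5 at the transition state of the substituted carbon at substituted carbon path, 2.49 Å, is shorter than C7-C4, 2.69 Å. For the progress of these two bonds, C9-C5 and C7-C4 are about equally far along at the transition state of the substituted carbon at substituted carbon path.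

With both transition states described, the energies come next. The setting, unless another is named: electronic energy, ωB97M-V/def2-TZVP//B3LYP-D3(BJ)/def2-SVP, the gas phase, with a barrier measured from the separated molecules. The calculation finds that the barrier in electronic energy above the separated molecules at ωB97M-V/def2-TZVP//B3LYP-D3(BJ)/def2-SVP in the gas phase on the substituted carbon at substituted carbon path, 0.5 kcal/mol, and that on the substituted carbon at unsubstituted carbon path, 0.6 kcal/mol, are about the same. How wide is the gap between them? The barrier in electronic energy above the separated molecules at ωB97M-V/def2-TZVP//B3LYP-D3(BJ)/def2-SVP in the gas phase of the substituted carbon at unsubstituted carbon path and that of the substituted carbon at substituted carbon path lie 0.1 kcal/mol apart, which counts as about the same. For the fork as a whole, the substituted carbon at substituted carbon path and the substituted carbon at unsubstituted carbon path lie too close to name a winner.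

What can be said of the two transition states side by side? On their place along the paths, the transition state is early in both paths. The two paths are about the same in the mean share of their change in bond order that the two forming bonds have made and the synchronicity, all at the transition state. What differs is the connectivity that each path builds. One ring has C4 standing between the methyl-bearing C9 and the chlorine-bearing C5, and the other has C9 and C5 as direct neighbours. Does this difference in the rings appear in the energies of the two sides? The reaction energy in electronic energy between the separate, relaxed molecules of the two sides at ωB97M-V/def2-TZVP//B3LYP-D3(BJ)/def2-SVP in the gas phase on the substituted carbon at substituted carbon path, -93.7 kcal/mol, and that on the substituted carbon at unsubstituted carbon path, -93.3 kcal/mol, are about the same. One further comparison of the two barriers remains: the barrier in electronic energy above the separated molecules at B3LYP-D3(BJ)/def2-SVP in the gas phase on the substituted carbon at substituted carbon path, -2.0 kcal/mol, and that on the substituted carbon at unsubstituted carbon path, -1.8 kcal/mol, are about the same.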